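`[H]/[C-:5]=[N+:7](\N)C=C.C#[CH:3]`

Both reactions start from a carbon, C5, drawn with a negative formal charge and doubly bonded to a positively charged nitrogen, N7. The other partner is ethyne, `C#C`, in both. N7 carries an amino group in each member and one further group, and that further group is the only thing that varies: vinyl in `[H]/[C-:5]=[N+:7](\N)C=C`, iminomethyl (cis) in `[H]/[C-:5]=[N+:7](N)/C=N\[H]`. The change therefore sits next to a reacting atom, one bond away from C5, and not on it.

What must happen can be read off the whole reaction, `[H]/[C-:5]=[N+:7](\N)C=C.C#[CH:3]>>C#[C:3][CH2:5][N:7](N)C=C`. C5-H3 forms, C5-C3 forms, and C3-H3 breaks, and the three reacting atoms make a ring of three at the saddle point.

What would the varied group do? The forecaster pictured C5 as a carbene carbon that lifts H3 off C3 with its own lone pair. It reasoned that the barrier should depend on what remains of the N7 lone pair for C5. The vinyl group was thought to take a small share of that pair, so C5 would stay basic. The forecaster argued that the iminomethyl group would compete with C5 for the same density, so that removing H3 would be harder there. It expected the vinyl member to react more easily.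

For the convention, energies are given in electronic energy at ωB97M-V/def2-TZVP//B3LYP-D3(BJ)/def2-SVP in the gas phase, unless something else is named, and a barrier is counted from the complex of the two partners. On which member, the blind forecast that the vinyl member would have the lower barrier holds: the barrier in electronic energy above the complex of the two partners at ωB97M-V/def2-TZVP//B3LYP-D3(BJ)/def2-SVP in the gas phase for the vinyl member, 24.0 kcal/mol, is lower than that for the iminomethyl (cis) member, 25.9 kcal/mol. The blind forecast of 2.0 kcal/mol for the gap by which the vinyl member would lie below the other, both barriers taken in electronic energy above the complex of the two partners at ωB97M-V/def2-TZVP//B3LYP-D3(BJ)/def2-SVP in the gas phase, came out 0.1 kcal/mol too large, which counts as a hit. Stated from one member to the other, the barrier in electronic energy above the complex of the two partners at ωB97M-V/def2-TZVP//B3LYP-D3(BJ)/def2-SVP in the gas phase of the iminomethyl (cis) member lies 1.9 kcal/mol above that of the vinyl member.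

Where does each step end? In the calculation, the reaction energy in electronic energy between the minima at the two ends of the path at ωB97M-V/def2-TZVP//B3LYP-D3(BJ)/def2-SVP in the gas phase for the vinyl member, -57.3 kcal/mol, and that for the iminomethyl (cis) member, -58.1 kcal/mol, are about the same.

Now the two saddle points, bond by bond. A word on terms: by bond order is meant the Wiberg bond order in the IAO basis, at B3LYP-D3(BJ)/def2-SVP. The group stands on N7, the neighbour of C5. The hydrogen transfer comes up at once: C5-H3 and C3-H3 are about equally far along at the transition state of the vinyl member, and C5-H3 and C3-H3 are about equally far along at the transition state of the iminomethyl (cis) member. For the breaking bond itself, C3-H3 at the transition state of the iminomethyl (cis) member, 1.45 Å, is shorter than that bond at the transition state of the vinyl member, 1.50 Å.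

The carbon-carbon bond is next. In the optimised structures, at the transition state of the vinyl member, C5-C3 is less advanced than C5-H3, and at the transition state of the iminomethyl (cis) member, C5-C3 is less advanced than C5-H3. As for evenness, the synchronicity at the transition state of the iminomethyl (cis) member, 0.86, is larger than that at the transition state of the vinyl member, 0.80. Beyond that, the two members are about the same in the C5-H3 distance and the mean share of their change in bond order that the three forming and breaking bonds have made, all at the transition state, and the transition state is central in both members.

How long is C5-C3 in each? The computed geometries say that C5-C3 at the transition state of the iminomethyl (cis) member, 2.26 Å, is shorter than that bond at the transition state of the vinyl member, 2.40 Å.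

Which C5-C3 distance goes with which barrier?

In this pair the lower barrier in electronic energy above the complex of the two partners at ωB97M-V/def2-TZVP//B3LYP-D3(BJ)/def2-SVP in the gas phase goes with the longer C5-C3 distance at the transition state.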